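`[CH2:7]=[CH:9][CH:2]=[CH2:3].O=C1CCC[C:4](Cl)=[CH:1]1`

Let us start with the ring of six reacting atoms at the saddle point: C7, C9, C2 and C3 from the diene `C=CC=C`, C4 and C1 from the chloro enone `O=C1C=C(Cl)CCC1`. We write the whole step as `[CH2:7]=[CH:9][CH:2]=[CH2:3].O=C1CCC[C:4](Cl)=[CH:1]1>>O=C1CCC[C@:4]2(Cl)[CH2:3][CH:2]=[CH:9][CH2:7][C@H:1]12`. Reading the drawing, C7-C1 forms and C3-C4 forms. C9-C2 rises to a double bond. C7-C9 drops to a single bond, C2-C3 drops to a single bond, and C1-C4 drops to a single bond. C4 carries the chlorine, C1 sits next to the carbonyl carbon, and the product `O=C1CCC[C@]2(Cl)CC=CC[C@H]12` has two fused six-membered rings. The approach in the calculation is endo.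

The saddle point and the minima on both sides of it are optimised at B3LYP-D3(BJ)/def2-SVP; each of the other levels is a single point on those geometries. What do we want to know? How high is the barrier at the level of the geometries? What does each of the other levels give for it? How far does each of them stand from the starting value, and in which direction?

Before any energy goes on the board, we fix the convention: what follows is electronic energy at B3LYP-D3(BJ)/def2-SVP in the gas phase wherever nothing else is named, with each barrier counted from the separated molecules. For the climb to this saddle point we write down a barrier of 17.7 kcal/mol in electronic energy above the separated molecules at B3LYP-D3(BJ)/def2-SVP in the gas phase.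

Now the other levels, name by name. We begin with a barrier of 20.1 kcal/mol in electronic energy above the separated molecules at M06-2X/6-31G(d)//B3LYP-D3(BJ)/def2-SVP in the gas phase. Beside it we note a barrier of 24.1 kcal/mol in electronic energy above the separated molecules at M06-2X/def2-TZVP//B3LYP-D3(BJ)/def2-SVP in the gas phase. Next on the board is a barrier of 24.5 kcal/mol in electronic energy above the separated molecules at ωB97M-V/def2-TZVP//B3LYP-D3(BJ)/def2-SVP in the gas phase.

The energy of the whole step gets a line of its own, and the computed entry is a reaction energy in electronic energy between the separate, relaxed molecules of the two sides at B3LYP-D3(BJ)/def2-SVP in the gas phase that comes to -43.1 kcal/mol.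

Then the shifts against the level of the geometries, in the same order. Going from B3LYP-D3(BJ)/def2-SVP to M06-2X/6-31G(d)//B3LYP-D3(BJ)/def2-SVP, in electronic energy in the gas phase, raises the barrier, counted from the separated molecules, by 2.4 kcal/mol. Going from B3LYP-D3(BJ)/def2-SVP to M06-2X/def2-TZVP//B3LYP-D3(BJ)/def2-SVP, in electronic energy in the gas phase, raises the barrier, counted from the separated molecules, by 6.3 kcal/mol. Going from B3LYP-D3(BJ)/def2-SVP to ωB97M-V/def2-TZVP//B3LYP-D3(BJ)/def2-SVP, in electronic energy in the gas phase, raises the barrier, counted from the separated molecules, by 6.8 kcal/mol.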